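The question is which bonds change in the step `C[C:8](C)(c1cccc([N+](=O)[O-])c1)[C:4](=[O:2])[N-:6][Br:5]>>C[C:8](C)(c1cccc([N+](=O)[O-])c1)[N:6]=[C:4]=[O:2].[Br-:5]`, how far each has come at the transition state, and how high the barrier is.

C4 is a carbonyl carbon, bonded to O2 and to N6. N6 bears the formal negative charge and also Br5. C8, next to C4, is a quaternary carbon with two methyl groups and a benzene ring that has a nitro group in the meta position. The step drawn here, read from left to right, is a Hofmann rearrangement of an N-haloamide anion to an isocyanate and a halide ion.

Comparing the two sides, C8-N6 forms, while C8-C4 and N6-Br5 break, so the carbon C8 passes from C4 to N6 and Br5 leaves as the bromide ion. C4-N6 rises to a double bond. Do these changes run through an intermediate? How far has each bond come at the saddle point? Which atoms carry the negative charge there?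

Along the path the bonds change in one stage. The optimised saddle point has 2.26 Å for C8-N6 and 1.88 Å for C8-C4 and 2.49 Å for N6-Br5 at the transition state. The two breaking bonds are C8-C4 at 1.58 Å at the reactant end of the path and N6-Br5 at 1.95 Å, while the new bond comes to C8-N6 at 1.45 Å at the product end of the path.

To put each bond's progress on a scale, bond orders are Wiberg bond orders in the IAO basis and charges are IAO charges, at B3LYP-D3(BJ)/ma-def2-SVP (with p functions on hydrogen). N6-Br5 has covered 60% of the way to its product bond order at the transition state, and C8-C4 has covered 48% of the way to its product bond order. C8-N6 has covered 19% of the way to its product bond order. As for the sequence, along the path N6-Br5 changes before C8-N6, and along the path C8-C4 changes before C8-N6. Over the three bonds, the three forming and breaking bonds have made 43% of their change in bond order on average at the transition state, and the transition state is central.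

For the charge, the computed structures have Br5 with a charge of -0.10 e at the reactant end of the path and Br5 with a charge of -0.64 e at the transition state. On the neighbouring nitrogen they have N6 with a charge of -0.58 e at the reactant end of the path and N6 with a charge of -0.38 e at the transition state.

How high is the climb, and where does the step end? The setting, unless another is named: electronic energy with zero-point energy, ωB97M-V/def2-TZVP//B3LYP-D3(BJ)/ma-def2-SVP (with p functions on hydrogen), a conductor-like polarizable continuum model of water, with a barrier measured from the reactant at its lowest located minimum; the geometries were optimised in that medium too. The calculation gives a barrier of 19.9 kcal/mol above the reactant at its lowest located minimum, in electronic energy with zero-point energy at ωB97M-V/def2-TZVP//B3LYP-D3(BJ)/ma-def2-SVP (with p functions on hydrogen) in a conductor-like polarizable continuum model of water. The step closes with a reaction energy of -39.8 kcal/mol between the separate, relaxed molecules of the two sides, in electronic energy with zero-point energy at ωB97M-V/def2-TZVP//B3LYP-D3(BJ)/ma-def2-SVP (with p functions on hydrogen) in a conductor-like polarizable continuum model of water.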